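`CS[C:7](=[S:9])[O:4][C:3]1([CH3:5])CCCC1`

Look at the bonds that have to be made and broken: H5-S9 has to be made, H5-C5 and C3-O4 have to be broken, and the reaction as drawn is `CS[C:7](=[S:9])[O:4][C:3]1([CH3:5])CCCC1>>CS[C:7]([SH:9])=[O:4].C1CC[C:3](=[CH2:5])C1`. The step drawn here, read from left to right, is a Chugaev elimination.

What are you starting from? The reactant is a single molecule, a xanthate ester. Its skeleton is a cyclopentane ring of five carbons, and C3 is one of those five. What does C3 carry? It has its two ring neighbours, the methyl carbon C5 and the oxygen O4. That is four bonds to carbon and oxygen, and C3 bears no hydrogen of its own. H5 is one of the three hydrogens on C5. From O4 you go on to C7, and C7 bears three things: O4, the thione sulfur S9 through a double bond, and a methylthio group. That methylthio group lies outside the named atoms and stays on C7 as drawn.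

Where does H5 go? It moves from C5 to S9, and H5-S9 is the one bond that forms. H5-C5 breaks and C3-O4 breaks. In the same step, C5-C3 rises to a double bond, O4-C7 rises to a double bond, and C7-S9 drops to a single bond. At the saddle point the reacting atoms H5, S9, C7, O4, C3 and C5 form a ring of six atoms.

What comes out? You get two molecules. One is `[CH2:5]=[C:3]1CCCC1`, where C3 now bears a methylene group on the ring of five carbons. The other is `CS[C:7](=[O:4])[SH:9]`, where C7 now bears a carbonyl oxygen and S9 now bears a hydrogen.

Both barriers are electronic energies in the gas phase, counted from the reactant at its lowest located minimum, on geometries from B3LYP-D3(BJ)/def2-SVP. Between B3LYP-D3(BJ)/def2-SVP and B3LYP-D3(BJ)/def2-TZVP this step's barrier moves by -2.1 kcal/mol: from 28.7 kcal/mol to 26.6 kcal/mol. Over 73 steps of the class, computed alike, that change has a median of -1.6 kcal/mol; its middle eight tenths run from -2.3 kcal/mol to -0.9 kcal/mol: this step lies inside that span. What to allow for on a next step of this class computed alike: 0.7 kcal/mol around the barrier at B3LYP-D3(BJ)/def2-SVP with the class's median added, as in eight of ten or more of these steps. This step's own sum, 27.1 kcal/mol, misses its barrier at B3LYP-D3(BJ)/def2-TZVP by 0.5 kcal/mol: within the allowance; without the median added the miss is 2.1 kcal/mol; this step is one of the 73 steps counted. This step's barrier is better taken from ωB97M-V/def2-TZVP, which on the same geometries gives 34.7 kcal/mol.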